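`CC(=O)OC[C:8](=[O:5])[CH:10]=[C:9]=[O:3].[CH:7]#[CH:1]>>CC(=O)OC[c:8]1[o:5][cH:7][cH:1][c:9](=[O:3])[cH:10]1`

`c1ccc([C:8]([CH:10]=[C:9]=[O:3])=[O:5])cc1.[CH:7]#[CH:1]>>c1ccc(-[c:8]2[cH:10][c:9](=[O:3])[cH:1][cH:7][o:5]2)cc1`

One class holds both reactions shown: taken from left to right as drawn, either one is a [4+2] cycloaddition of an alpha-oxoketene with an alkyne to a 4H-pyran-4-one.

The single change between the two structures is the group on C8: the acetoxymethyl member carries an acetoxymethyl group there, bonded through its methylene carbon, and the phenyl member carries a phenyl group, bonded through a ring carbon. On the left-hand side of each member stand two molecules: the alpha-oxoketene, whose chain runs from O5 through C8 and C10 to C9 and ends in O3, and the alkyne, with C7 and C1 joined by a triple bond. On the right-hand side stands one molecule with a six-membered ring that holds one oxygen atom. For both members the same bonds differ between the two sides. Two bonds form, O5-C7 and C9-C1, and these join the two molecules of the left-hand side. None breaks. O5-C8 and C10-C9 drop to single bonds, C8-C10 rises to a double bond, and C7-C1 drops to a double bond. The changed group stands on C8 on both sides: on the left-hand side on the carbon that bears O5 and C10, on the right-hand side on the ring carbon between O5 and C10. C8 is itself an atom whose bonds change, and it is next to O5, where a new bond forms.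

Neither the kind of energy nor the medium changes: each number is an electronic reaction energy in the gas phase; structures are not part of the comparison: reactants and products are those optimised at B3LYP-D3(BJ)/def2-SVP for both levels; for both members the reaction energy is taken between the separate, relaxed molecules of the two sides, right-hand side less left-hand side; lower means further towards the negative; at 1.0 kcal/mol or less apart, two reaction energies are too close to call. The reaction energies at B3LYP/def2-SVP are -57.5 kcal/mol (the acetoxymethyl member) and -59.7 kcal/mol (the phenyl member); the two differ by 2.2 kcal/mol, with the phenyl member the lower. At B3LYP-D3(BJ)/def2-SVP, -61.4 kcal/mol is computed as the reaction energy of the acetoxymethyl member, -64.4 kcal/mol as that of the phenyl member; the two differ by 3.0 kcal/mol, with the phenyl member the lower. The phenyl member's reaction energy less the acetoxymethyl member's equals the energy of an exchange on paper, in which the phenyl member's reaction runs forwards and the acetoxymethyl member's backwards. Putting B3LYP-D3(BJ)/def2-SVP in place of B3LYP/def2-SVP shifts the acetoxymethyl member's reaction energy by -3.9 kcal/mol and the phenyl member's by -4.7 kcal/mol; that takes the difference from -2.2 kcal/mol to -3.0 kcal/mol: a change of 0.8 kcal/mol. Within the class (333 counted pairs from 229 reactions), by size, reaction energies shift by 6.0 kcal/mol in the median and differences change by 0.3 kcal/mol; eight in ten differences change by no more than 0.9 kcal/mol; a lower member is named at B3LYP/def2-SVP in 228 pairs; at B3LYP-D3(BJ)/def2-SVP that member stays lower in 212, gives way in none, and the call is too close in 16; this pair is part of that count. In the case of one more pair from this class, take the difference as it stands at B3LYP/def2-SVP and use that value at B3LYP-D3(BJ)/def2-SVP: eight pairs out of ten stay within 0.9 kcal/mol; of the 228 ranked pairs the ranking survives in 212; the 0.3 kcal/mol of a difference compares with 6.0 kcal/mol for a reaction energy on its own: at least double; the accuracy of either level is not what these counts test. This pair: a change of 0.8 kcal/mol in the difference, within the 0.9 kcal/mol that covers eight pairs in ten; the ranking is the same both times: the phenyl member lies lower at B3LYP/def2-SVP and at B3LYP-D3(BJ)/def2-SVP.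

How often such an estimate holds was counted on some computed cases of the class; for further cases it may hold less often.

On the same geometries the more reliable ωB97M-V/def2-TZVP gives reaction energies of -56.4 kcal/mol for the acetoxymethyl member and -57.0 kcal/mol for the phenyl member. By those values the two reaction energies are too close to rank.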